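Which groups sit on or next to the reacting atoms? The drawing to read them from is `O=C1CC[N+:4](=[CH2:7])[N-:9]1.COC[CH:5]=[CH2:2]>>COC[C@H:5]1[CH2:7][N:4]2CCC(=O)[N:9]2[CH2:2]1`. As drawn, from left to right, this step is a 1,3-dipolar cycloaddition of an azomethine imine to an alkene.

In the azomethine imine, N4 carries the positive charge and a double bond to the methylene carbon C7. Its neighbour N9 carries the negative charge and is bonded to a carbonyl carbon. Both nitrogens belong to a five-membered ring that also holds this carbonyl carbon and two methylene groups. In the alkene, C5 and C2 share the double bond: C5 bears a hydrogen and the methoxymethyl group, and C2 is a methylene end.

Which bonds change? Two bonds form, C7-C5 and N9-C2. C7-N4 drops to a single bond, and C5-C2 drops to a single bond. The drawn product has no formal charge on N4 or N9.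

What does the product look like? A new five-membered ring closes through C5, C7, N4, N9 and C2, and both nitrogens are shared with the ring of the azomethine imine. C5 is drawn as a stereocentre and carries the methoxymethyl group.

Every barrier here is an electronic energy at B3LYP-D3(BJ)/def2-SVP; each barrier stands above the separated molecules; a solvent model enters by single points alone, on the geometries optimised in the gas phase. For this step a barrier of 4.3 kcal/mol in the gas phase stands beside one of 7.2 kcal/mol in a conductor-like polarizable continuum model of toluene: the change of medium shifts the barrier by +2.9 kcal/mol. In the class as counted, 222 steps, the shift of the barrier has +1.6 kcal/mol as its median and +0.8 kcal/mol to +2.6 kcal/mol as the span of eight in ten; this step belongs to those counted and lies above that span. For a further step that belongs to this class, the barrier in the conductor-like model of toluene is estimated as the one in the gas phase plus 1.6 kcal/mol, the margin being 1.0 kcal/mol, the span's greatest distance from the median; the margin tells how well the one medium's barrier can stand in for the other's, nothing on the continuum model's accuracy; at 1.0 kcal/mol the margin is over half of the median's 1.6 kcal/mol: the rule says which way the barrier shifts rather than how far. On the present step 4.3 kcal/mol plus 1.6 kcal/mol comes out at 5.9 kcal/mol, and the calculation in the conductor-like model of toluene has 7.2 kcal/mol, a distance of 1.3 kcal/mol, outside the margin; had nothing been added, 2.9 kcal/mol would lie between the two.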